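The two bonds that have to break in `COC(=O)C[n:1]1[n:8][n:2][c:5](C(F)(F)F)[n:6]1>>COC(=O)C[N-:1][N+:6]#[C:5]C(F)(F)F.[N:8]#[N:2]` are C5-N2 and N1-N8. As drawn, from left to right, this step is a loss of dinitrogen from a 2-substituted tetrazole to a nitrile imine. The reactant `COC(=O)C[n:1]1[n:8][n:2][c:5](C(F)(F)F)[n:6]1` is a five-membered ring of four nitrogen atoms and one carbon atom, linked in the sequence N1, N8, N2, C5, N6 and back to N1. The ring carbon C5 carries the trifluoromethyl group. The ring nitrogen N1 carries a methylene group, and that methylene is bonded to the carbonyl carbon of a methyl ester. The adjacent ring atoms N8 and N2 leave as `[N:8]#[N:2]`, a molecule of two nitrogen atoms joined by a triple bond. Breaking C5-N2 and N1-N8 opens the ring on both sides of that pair. The other product, `COC(=O)C[N-:1][N+:6]#[C:5]C(F)(F)F`, is an open chain in which C5 is triple-bonded to N6 and N6 is bonded to N1. In this chain, N6 bears a formal positive charge and N1 a formal negative charge, whereas the reactant as drawn bears no formal charge. All barriers rest on electronic energies from B3LYP-D3(BJ)/def2-SVP; the geometries are those optimised in the gas phase, and a solvent model enters by single-point energies on them; barriers are heights above the reactant at its lowest located minimum. For this step a barrier of 46.8 kcal/mol in a conductor-like polarizable continuum model of acetonitrile stands beside one of 48.3 kcal/mol in the SMD (solvation model based on density) continuum model of acetonitrile; the shift with the change of model is +1.5 kcal/mol. In the class as counted, 274 steps, the shifts centre on a median of +1.1 kcal/mol, with eight of ten inside +0.7 kcal/mol to +1.3 kcal/mol; this step, itself counted, lies above that span. Should a further step of the class come up, add 1.1 kcal/mol to its barrier in the conductor-like model of acetonitrile to estimate the one in the SMD model of acetonitrile; the margin that goes with the estimate is 0.4 kcal/mol, the farthest that the span runs from its median; such a margin leaves each model's own error aside. On the present step 46.8 kcal/mol plus 1.1 kcal/mol comes out at 47.9 kcal/mol, and the calculation in the SMD model of acetonitrile has 48.3 kcal/mol; the two lie 0.4 kcal/mol apart, inside the margin; with nothing added the gap would be 1.5 kcal/mol; a step past the span's end nearer the median may still be inside the margin, which goes by the longer side.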